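What sits on and next to the reacting atoms in `COC(=O)[N-:8][N+:6](C)=[CH2:2].C[CH:3]=[CH2:9]>>COC(=O)[N:8]1[N:6](C)[CH2:2][CH2:9][C@H:3]1C`?

As drawn, from left to right, this step is a 1,3-dipolar cycloaddition of an azomethine imine to an alkene.

Take the azomethine imine, `[CH2:2]=[N+:6](C)[N-:8]C(=O)OC`. Three of its atoms react or change their bonding: C2, N6 and N8, with N6 in the middle, joined to both of the others. C2 is an unsubstituted methylene end, with two hydrogens and a double bond to N6. N6 carries a methyl group and the positive formal charge. N8 carries the negative formal charge and a methoxycarbonyl group, whose carbonyl carbon is bonded directly to N8.

And the alkene, `[CH2:9]=[CH:3]C`? C3 and C9 are joined by its double bond. C9 is a methylene end with two hydrogens. C3 carries one hydrogen and a methyl group, and it is the substituted end of the double bond.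

Which bonds change between these atoms? Two bonds form, each joining an end of the three-atom chain to an end of the alkene. C2-C9 forms between the two methylene ends. N8-C3 forms between the nitrogen that carries the methoxycarbonyl group and the alkene carbon that carries the methyl group. C2-N6 drops to a single bond, and C9-C3 drops to a single bond.

What is new in the product? `COC(=O)[N:8]1[C@H:3](C)[CH2:9][CH2:2][N:6]1C` is a saturated ring of five atoms, two nitrogens side by side and three carbons, and it has no formal charges. C2 and C9 are now ring methylene groups, and C3 is a stereocentre bearing its methyl group and one hydrogen.

Counted from the complex of the two partners: electronic energies, gas phase, geometries from B3LYP-D3(BJ)/def2-SVP throughout. The two molecules first bind to a complex that lies 6.8 kcal/mol below them at B3LYP-D3(BJ)/def2-SVP; the saddle point lies above that complex and 0.7 kcal/mol below the separated molecules: hence the barriers here count from the complex. One caution: in a basis of this size each partner borrows the other's basis functions once the two are close, which lowers the complex and the transition state by a few kcal/mol against the separated molecules (basis-set superposition).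

Between B3LYP-D3(BJ)/def2-SVP and B3LYP-D3(BJ)/def2-TZVP this step's barrier moves by +2.6 kcal/mol: from 6.1 kcal/mol to 8.7 kcal/mol. The class's own record, 133 steps computed alike: a median move of +2.3 kcal/mol, eight of ten from +1.6 kcal/mol to +2.9 kcal/mol: this step lies inside that span. In eight of ten or more of these steps the class's median, added to the barrier at B3LYP-D3(BJ)/def2-SVP, gave the barrier at B3LYP-D3(BJ)/def2-TZVP to within 0.7 kcal/mol: on a next step of the class computed alike allow for that much. On this step itself 6.1 kcal/mol with the median added gives 8.4 kcal/mol, 0.3 kcal/mol from the 8.7 kcal/mol at B3LYP-D3(BJ)/def2-TZVP: within that allowance; with nothing added the two barriers lie 2.6 kcal/mol apart; this step is itself among the 133 steps counted.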